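`CC(C)COC(=O)[N:2]=[S@@:6](C)[CH2:4][CH3:5]`

Start with the left-hand molecule. Nitrogen N2 carries an isobutoxycarbonyl group, its carbonyl carbon bonded straight to N2. Sulfur S6 carries an ethyl group, with C4 as the methylene bonded to S6 and C5 as the methyl end, and H5 is one of the hydrogens on C5. S6 also bears a methyl group and is drawn with a defined configuration.

The step as drawn runs `CC(C)COC(=O)[N:2]=[S@@:6](C)[CH2:4][CH3:5]>>[CH2:5]=[CH2:4].CC(C)COC(=O)[NH:2][S:6]C`.

As drawn, from left to right, this step is a syn elimination of a sulfilimine over five centres, the nitrogen taking the beta hydrogen, giving an alkene and a sulfenamide.

The left side is one molecule, the sulfilimine `[CH3:5][CH2:4][S@:6](C)=[N:2]C(=O)OCC(C)C`. The right side holds two: ethene, `[CH2:5]=[CH2:4]`, and the sulfenamide `C[S:6][NH:2]C(=O)OCC(C)C`. One new bond stands on the product side: H5-N2 forms, which puts a hydrogen on the nitrogen of the sulfenamide. Two bonds are gone. H5-C5 breaks, which removes H5 from the methyl end of the ethyl group, and C4-S6 breaks, which cuts the ethyl group from sulfur. C5-C4 rises to a double bond, and these two carbons make up ethene, each of them a methylene end. The nitrogen-sulfur bond, drawn double on the left, is drawn single on the right. In the sulfenamide S6 has two bonds and carries no stereo mark. No formal charge is drawn on any atom on either side.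

Both reaction energies are differences between the separate, relaxed molecules of the two sides, product side less reactant side; the geometries, the harmonic frequencies and the energies all come from one level, B3LYP-D3(BJ)/def2-SVP in the gas phase; the class is one in which one molecule becomes two; free energies are for ideal gases at 298.15 K, each species at 1 atm; the entropy term of a correction is minus that temperature times the change of entropy, so a loss of entropy gives it a plus sign. The electronic reaction energy of this step, -5.4 kcal/mol, becomes -18.8 kcal/mol in free energy: the correction amounts to -13.4 kcal/mol. By itself the entropy term is -11.9 kcal/mol: each of the two products has translation and rotation of its own, where the one reactant had a single share; the rest of the correction, -1.5 kcal/mol, is zero-point energy and thermal enthalpy. Across all classes, over 8,900 computed steps in which one molecule becomes two (none larger than 27 non-hydrogen atoms), the corrections have -15.2 kcal/mol as their median, and four in five of them lie from -17.1 kcal/mol to -13.4 kcal/mol; so the rule by the count of molecules reads, for a step of no known class: its electronic reaction energy less 15.2 kcal/mol, with 1.9 kcal/mol as the margin. The margin is too narrow for some kinds of splitting, though, which take off about 18 kcal/mol. Among 95 counted steps of this class the median correction is -13.7 kcal/mol; -15.0 kcal/mol to -13.3 kcal/mol holds four in five; the step told here stands inside that range. Knowing the class sharpens the estimate: take 13.7 kcal/mol off the electronic reaction energy of a further step to reach the one in free energy, margin 1.3 kcal/mol, that range's farthest reach from its median, which covers at least four in five of the counted steps; it is the correction's spread that the margin measures: how accurate the reaction energy is at this level is another matter. On this step, by the count of molecules alone, -5.4 kcal/mol less 15.2 kcal/mol gives -20.6 kcal/mol, which lies 1.8 kcal/mol from the computed -18.8 kcal/mol: inside the count's margin of 1.9 kcal/mol. With the class known, -5.4 kcal/mol less 13.7 kcal/mol comes to -19.1 kcal/mol, which leaves 0.3 kcal/mol to the computed -18.8 kcal/mol, inside the class's margin of 1.3 kcal/mol; of the two the class's rule lands nearer.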